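Let us put the step on the board and read it from left to right: `O=[c:5]1[o:3][c:9](-c2ccc(C3CCCC3)cc2)[n:6][s:2]1>>O=[C:5]=[O:3].c1cc([C:9]#[N+:6][S-:2])ccc1C1CCCC1`.

At first sight of these structures the forecaster pictured carbon dioxide leaving from C5 with its two oxygens, and C9 staying bound to N6 with S2 at the end of the chain.

The step drawn here, read from left to right, is a loss of carbon dioxide from a 1,3,4-oxathiazol-2-one to a nitrile sulfide.

Let us walk around the ring together. It has five members: C5, O3, C9, N6 and S2, and S2 closes back onto C5. C5 carries a carbonyl oxygen outside the ring. C9 carries a benzene ring, and that benzene ring bears a cyclopentyl group para to C9. Two bonds of the ring break, C9-O3 and S2-C5, and no new bond forms. C5 keeps O3 and its carbonyl oxygen, and C5-O3 is drawn as a double bond on the right. C9 keeps N6 and the benzene ring, and N6 stays joined to S2. That chain is drawn with a triple bond between C9 and N6, a positive charge on N6 and a negative charge on S2.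

What would somebody with only these drawings say about the saddle point? The forecaster judged S2-C5 to be the weaker and longer of the two bonds, a single bond from sulfur to a carbonyl carbon. That bond should stretch well beyond its original length at the saddle point. C9-O3, a carbon-oxygen single bond of the ring, was expected to be less extended there. The forecaster reasoned that a ring giving up carbon dioxide in this way would require considerable heating, and it expected a barrier to match. The forecaster concluded that both bonds would be substantially but incompletely broken, and that the products would be only modestly favoured. Such a saddle point should lie roughly central on the path.

Now we turn to the calculation, and to a saddle point with a single imaginary frequency of 403i cm-1. What happens on the oxygen side of the ring? We start from C9-O3 measuring 1.37 Å at the reactant end of the path and arrive at C9-O3 measuring 2.05 Å at the transition state. The forecast of 1.95 Å for C9-O3 was 0.10 Å too short, which counts as a hit.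

Now the sulfur side. The optimised structures have S2-C5 measuring 1.79 Å at the reactant end of the path and S2-C5 measuring 2.19 Å at the transition state. The forecast of 2.35 Å for S2-C5 was 0.16 Å too long. Counted from its original length, C9-O3 has stretched more than S2-C5, so the guess that it would be less extended does not hold.

Lengths are one measure, and we want a second one on the board. By bond order is meant the Wiberg bond order in the IAO basis, by charge the IAO charge, at B3LYP-D3(BJ)/def2-SVP. For the two breaking bonds we read a C9-O3 bond order of 0.27 at the transition state and an S2-C5 bond order of 0.53. For the two bonds drawn as multiple on the right, the calculation has a C9-N6 bond order of 2.22 and a C5-O3 bond order of 1.54. How far along is that? C9-O3 has covered 74% of the way to its product bond order, and S2-C5 has covered 49% of the way to its product bond order. The two breaking bonds have made 62% of their change in bond order on average. The blind forecast that the transition state would be central does not hold: the transition state is late.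

As for the sequence, along the path C9-O3 changes before S2-C5, and along the path the bonds change in one stage. Let us look at the motion at the saddle point as well. C9-O3 makes up 60% of the stretching of the two breaking bonds in the imaginary mode, and S2-C5 makes up 40% of the stretching of the two breaking bonds in the imaginary mode.

Where does the charge go? We set each atom beside itself. On sulfur the calculation has a charge of 0.35 e on S2 at the reactant end of the path and a charge of 0.11 e on S2 at the transition state. For the departing carbon we find a charge of 0.37 e on C5 at the reactant end of the path and a charge of 0.51 e on C5 at the transition state. The ring oxygen shows a charge of -0.30 e on O3 at the reactant end of the path and a charge of -0.44 e on O3 at the transition state.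

That leaves the energies. What follows is free energy (low modes after Grimme, 1 M) at ωB97X-D/def2-TZVP on geometries from B3LYP-D3(BJ)/def2-SVP in the gas phase wherever nothing else is named, with each barrier counted from the reactant at its lowest located minimum. Across the whole step we have a reaction energy in free energy (low modes after Grimme, 1 M) between the separate, relaxed molecules of the two sides at ωB97X-D/def2-TZVP//B3LYP-D3(BJ)/def2-SVP in the gas phase that comes to 4.2 kcal/mol. At this level the step is uphill, so the guess that the products would be modestly favoured does not hold.

What does a surrounding medium do to the climb? Going from the gas phase to the SMD (solvation model based on density) continuum model of acetonitrile at B3LYP-D3(BJ)/def2-SVP, in electronic energy, lowers the barrier, counted from the reactant at its lowest located minimum, by 1.6 kcal/mol. Going from the gas phase to the SMD (solvation model based on density) continuum model of toluene at B3LYP-D3(BJ)/def2-SVP, in electronic energy, moves the barrier, counted from the reactant at its lowest located minimum, by 1.0 kcal/mol, which counts as about the same.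

How high is the climb, then, method by method? On the geometries optimised at B3LYP-D3(BJ)/def2-SVP, the saddle point's and those of the minima on both sides, the barrier in free energy (low modes after Grimme, 1 M) above the reactant at its lowest located minimum in the gas phase comes to 30.1 kcal/mol at B3LYP-D3(BJ)/def2-SVP, 30.5 kcal/mol at B3LYP-D3(BJ)/6-31G(d), 37.4 kcal/mol at M06-2X/6-31G(d), 36.5 kcal/mol at M06-2X/def2-TZVP and 37.0 kcal/mol at ωB97X-D/def2-TZVP. The blind forecast of 32.0 kcal/mol for the barrier in free energy (low modes after Grimme, 1 M) above the reactant at its lowest located minimum at ωB97X-D/def2-TZVP//B3LYP-D3(BJ)/def2-SVP in the gas phase was 5.0 kcal/mol too low.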